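Exam question: following the reaction `Fc1ccccc1[C@@H:6]1[CH2:1][CH:5]=[N:7]1>>Fc1ccccc1/[CH:6]=[N:7]\[CH:5]=[CH2:1]` from one end of its path to the other, which bonds change, where does the transition state lie, and how high is the barrier?

At the reactant end stands `Fc1ccccc1[C@@H:6]1[CH2:1][CH:5]=[N:7]1`, a four-membered ring made of C1, C5, N7 and C6. C1 is a methylene carbon bonded to C5 and C6. C5 carries one hydrogen and a double bond to N7. C6 carries one hydrogen and the fluorinated benzene ring, and is singly bonded to N7.

The step drawn here, read from left to right, is a four-electron ring opening of a 1-azetine.

The open chain on the right is `Fc1ccccc1/[CH:6]=[N:7]\[CH:5]=[CH2:1]`, with C1 as a methylene end doubly bonded to C5, C5 singly bonded to N7, and N7 doubly bonded to C6. Comparing the two drawings, each hydrogen stays on its carbon: C1 keeps two, C5 and C6 keep one each, and the fluorinated benzene ring stays on C6.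

One bond breaks, C1-C6. C1-C5 rises to a double bond, N7-C6 rises to a double bond, and C5-N7 drops to a single bond. All three of these links already exist in the ring, so the single break of C1-C6 opens it.

Two conventions apply from here on. For the energies, what follows is electronic energy at B3LYP-D3(BJ)/def2-SVP in the gas phase wherever nothing else is named, with each barrier counted from the minimum at the reactant end of the path. For the bonds, the bond orders are of Wiberg's kind, in the IAO basis.

Where does the transition state lie? The transition state lies at 45% of the stretch of the path in which the bonds change. At that point C1-C6 is the bond to read: at 45% of the stretch of the path in which the bonds change the electronic energy at B3LYP-D3(BJ)/def2-SVP in the gas phase is 35.2 kcal/mol above the minimum at the reactant end of the path, with C1-C6 at 2.16 Å (bond order 0.53). Judged by how far the bond changes have come, the transition state is central.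

At what place does C1-C6 pass the middle of its change? C1-C6 reaches half of its change at 46% of the stretch of the path in which the bonds change.

In how many stages do the bonds change? Along the path the bonds change in one stage.

How high is the barrier? The calculation gives a barrier of 35.2 kcal/mol in electronic energy above the minimum at the reactant end of the path at B3LYP-D3(BJ)/def2-SVP in the gas phase. Right beside it stands a barrier of 39.8 kcal/mol in electronic energy above the minimum at the reactant end of the path at ωB97M-V/def2-TZVP//B3LYP-D3(BJ)/def2-SVP in the gas phase.

Then the bond to read is C1-C6 again, at a point beyond the saddle: at 73% of the stretch of the path in which the bonds change the electronic energy at B3LYP-D3(BJ)/def2-SVP in the gas phase is 23.2 kcal/mol above the minimum at the reactant end of the path, with C1-C6 at 2.41 Å (bond order 0.19). At 73% of that stretch the path is not yet at its end: the energy there lies 29.2 kcal/mol above the minimum at the product end of the path. The whole step has a reaction energy in electronic energy between the minima at the two ends of the path at B3LYP-D3(BJ)/def2-SVP in the gas phase that comes to -6.0 kcal/mol.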